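The question is how high the barrier of the step `[H]/N=[C:5](/N)[O:4]/[C:7](=N\[H])[NH2:6]>>N=[C:7]=[O:4].N=[C:5](N)[NH2:6]` is, how long the two breaking bonds are at its transition state, and where that point lies on the path.

The forecaster could see the structures, the bonds that change, the level and the medium. It could see no number of the calculation. The drawn reactant has two carbons bridged by O4. C5 carries an amino group and a doubly bonded imino nitrogen, and C7 carries an imino nitrogen and the amino nitrogen N6. On the product side, C7 is doubly bonded to O4 and to its imino nitrogen, and C5 is bonded to three nitrogens, N6 among them. C5-N6 forms, C5-O4 and C7-N6 break, and C7-O4 rises to a double bond. The reacting atoms C5, O4, C7 and N6 form a ring of four atoms at the transition state.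

The forecaster pictured N6 swinging from C7 onto C5 with O4 letting go of C5. The forecaster reasoned that N6 should still be a decent nucleophile despite the conjugation of its lone pair. It reasoned that C5 should be an electrophilic carbon with a tolerable leaving group in its oxygen once the developing double bond on C7 could pay for the departure. The forecaster argued that the step should be exothermic since a carbon-oxygen double bond and a well-stabilized carbon with three nitrogens would replace two single bonds. The forecaster expected a geometric cost from the ring of four atoms, with poor orbital alignment and with two single bonds stretching at once. It concluded that the amino groups on both carbons would not lower that cost much. The forecaster concluded that the barrier would be set by this balance of driving force and ring cost. The forecaster reasoned that an exothermic step constrained by its ring should have its transition state in the middle of the path. The forecaster expected C5-O4 to be stretched well beyond a normal single bond. It expected C7-N6 to be extended less, since N6 would only need to pivot between the two carbons.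

Now the optimised structures, beginning with the bridge between C5 and O4. Along the path, the calculation has C5-O4 measuring 1.38 Å at the reactant end of the path and C5-O4 measuring 1.86 Å at the transition state. The forecast of 1.90 Å for C5-O4 was 0.04 Å too long, which counts as a hit.

The other bond that breaks joins N6 to C7. The computed structures give C7-N6 measuring 1.37 Å at the reactant end of the path and C7-N6 measuring 1.48 Å at the transition state. Concerning this distance, the forecast of 1.65 Å for C7-N6 was 0.17 Å too long.

The new bond closes the exchange at C5. It runs from C5-N6 measuring 1.85 Å to C5-N6 measuring 1.41 Å at the product end of the path.

Distances alone leave open how much bonding each contact still carries. The bond orders are of Wiberg's kind, in the IAO basis and the charges are IAO charges, at B3LYP-D3(BJ)/def2-SVP. The ring in the calculation carries C5-N6 with a bond order of 0.48 at the transition state and C5-O4 with a bond order of 0.39. Its other two bonds show C7-N6 with a bond order of 0.89 and C7-O4 with a bond order of 1.25. Measured against the two ends of the path, C5-N6 has covered 45% of the way to its product bond order, and C5-O4 has covered 59% of the way to its product bond order. Likewise, C7-N6 has covered 24% of the way to its product bond order, and the three forming and breaking bonds have made 43% of their change in bond order on average.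

As for the place of this structure on the path, the blind forecast that the transition state would be central holds: the transition state is central. C5-O4 is further along than C7-N6 at the transition state. Along the path the bonds change in one stage. As for the sequence, along the path C5-O4 changes before C7-N6, and along the path C5-N6 changes before C7-N6.

The charges come next, atom by atom around the ring. On O4 the calculation has a charge of -0.37 e on O4 at the reactant end of the path and a charge of -0.50 e on O4 at the transition state. On N6 it has a charge of -0.51 e on N6 at the reactant end of the path and a charge of -0.38 e on N6 at the transition state. The two carbons show a charge of 0.42 e on C5 at the reactant end of the path and a charge of 0.43 e on C5 at the transition state, and then a charge of 0.43 e on C7 at the reactant end of the path and a charge of 0.42 e on C7 at the transition state.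

What remains is the energy of the step. The level is ωB97M-V/def2-TZVP//B3LYP-D3(BJ)/def2-SVP in the gas phase and the energies are given in electronic energy, unless something else is named; a barrier is counted from the minimum at the reactant end of the path. Over the whole step the calculation arrives at a reaction energy of -6.8 kcal/mol in electronic energy between the minima at the two ends of the path at ωB97M-V/def2-TZVP//B3LYP-D3(BJ)/def2-SVP in the gas phase. With the saddle point and the minima on both sides kept as optimised at B3LYP-D3(BJ)/def2-SVP, the barrier in electronic energy above the minimum at the reactant end of the path in the gas phase comes to 44.8 kcal/mol at B3LYP-D3(BJ)/def2-SVP, 48.4 kcal/mol at M06-2X/def2-TZVP and 45.9 kcal/mol at ωB97M-V/def2-TZVP. The blind forecast of 43.0 kcal/mol for the barrier in electronic energy above the minimum at the reactant end of the path at ωB97M-V/def2-TZVP//B3LYP-D3(BJ)/def2-SVP in the gas phase was 2.9 kcal/mol too low.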